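The 3-furyl member: `C/[N+:1]([CH2-:4])=[CH:9]/[C:7](C)=O.c1cc(C[C:2]#[CH:3])co1>>C[N:1]1[CH2:4][C:2](Cc2ccoc2)=[CH:3][C@@H:9]1[C:7](C)=O`

The methoxycarbonyloxy member: `C/[N+:1]([CH2-:4])=[CH:9]/[C:7](C)=O.COC(=O)OC[C:2]#[CH:3]>>COC(=O)OC[C:2]1=[CH:3][C@@H:9]([C:7](C)=O)[N:1](C)[CH2:4]1`

The pair shown is made of two reactions of a single class: each time, from left to right as drawn, a 1,3-dipolar cycloaddition of an azomethine ylide to an alkyne.

Same in both members: the ylide on the left-hand side and the two reacting carbons of the alkyne. In the ylide, the methylene end C4 carries the formal negative charge and is bonded to N1. N1 carries the formal positive charge and a methyl group, and it is double-bonded to C9. C9 holds a hydrogen and the acetyl group, attached through C7. The partner on the left is a terminal alkyne: C2 triple-bonded to C3, with the hydrogen on C3.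

Right-hand side, each member: one neutral molecule with a five-membered ring containing one nitrogen. It has two bonds that the left-hand side lacks, C9-C3 and C4-C2, and these close the ring through N1, C4, C2, C3 and C9. No bond is gone outright. C3-C2 is triple on the left and double on the right. The nitrogen-carbon double bond of the ylide is single on the right, and both formal charges are gone.

The one change between the members is the group on the methylene attached to C2: a 3-furyl group in the 3-furyl member, a methoxycarbonyloxy group, bonded through oxygen, in the methoxycarbonyloxy member. On the left, that methylene is attached to the alkyne carbon C2; on the right, to the ring carbon C2. On both sides the changed group stands further off, neither on nor next to an atom whose bonds change.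

Structures are not part of the comparison: reactants and products are those optimised at B3LYP-D3(BJ)/def2-SVP for both levels; both reaction energies are defined alike: the difference between the separate, relaxed molecules of the two sides, with the left-hand side subtracted; a difference of 1.0 kcal/mol or less is too close to call; above that, the lower reaction energy is the more negative or less positive one; gas phase and electronic energy are common to the four reaction energies.

At M06-2X/def2-TZVP the 3-furyl member shows a reaction energy of -67.4 kcal/mol, the methoxycarbonyloxy member one of -68.9 kcal/mol: a difference of 1.5 kcal/mol, and the methoxycarbonyloxy member lies lower.

At ωB97M-V/def2-TZVP, -72.7 kcal/mol is computed as the reaction energy of the 3-furyl member, -74.0 kcal/mol as that of the methoxycarbonyloxy member: the methoxycarbonyloxy member is lower in reaction energy by 1.3 kcal/mol.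

The difference, the methoxycarbonyloxy member's reaction energy less the 3-furyl member's, is itself a reaction energy: that of a formal exchange, the methoxycarbonyloxy member's reaction run forwards and the 3-furyl member's run backwards.

On going from M06-2X/def2-TZVP to ωB97M-V/def2-TZVP the reaction energy of the 3-furyl member shifts by -5.3 kcal/mol, the one of the methoxycarbonyloxy member by -5.1 kcal/mol; the difference between the two changes by 0.2 kcal/mol, from -1.5 kcal/mol to -1.3 kcal/mol.

From 582 reactions of this class 876 pairs were formed and counted: this change of level shifts a reaction energy by 5.6 kcal/mol and the difference within a pair by 0.4 kcal/mol, median sizes; in eight pairs out of ten the difference changes by at most 0.9 kcal/mol; 762 pairs can be ranked at M06-2X/def2-TZVP, and at ωB97M-V/def2-TZVP the ranking is unchanged in 750, reversed in none and lost, as too close, in 12; this pair was itself counted for the class.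

Looking ahead to the next pair of this class, the difference at M06-2X/def2-TZVP is kept as the estimate at ωB97M-V/def2-TZVP, with 0.9 kcal/mol either way covering eight cases out of ten; of the 762 ranked pairs the ranking survives in 750; one reaction energy alone shifts by 5.6 kcal/mol in the median, at least double the 0.4 kcal/mol of a difference; the accuracy of either level is not what these counts test.

This pair's own difference changes by 0.2 kcal/mol between the two settings, within the rule's 0.9 kcal/mol; and the methoxycarbonyloxy member keeps the lower reaction energy from M06-2X/def2-TZVP to ωB97M-V/def2-TZVP.

How often such an estimate holds was counted on some computed cases of the class; for further cases it may hold less often.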